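`C1C[C@H](C(NC1=O)=O)N1C(c2c(c(ccc2)Nc2ccc(cc2)[C:2](OCC)=[CH2:1])C1=O)=O.C[C:7](C)C`

C1-C7 is the bond to make in `C1C[C@H](C(NC1=O)=O)N1C(c2c(c(ccc2)Nc2ccc(cc2)[C:2](OCC)=[CH2:1])C1=O)=O.C[C:7](C)C>>O=C1NC(=O)CC[C@H]1N1C(c2cccc(Nc3ccc([C:2](OCC)[CH2:1][C:7](C)(C)C)cc3)c2C1=O)=O`, and no bond breaks. C1-C2 becomes a single bond. The step is an attack of a carbon radical on the methylene end of a vinyl arene.

Who sits where: C1 is a bare methylene carbon with two hydrogens. C2 carries the ethoxy group and a benzene ring, and that ring has, para to C2, a nitrogen joined to a phthalimide that bears a glutarimide ring. No drawn bond changes in that part of the molecule. C7 is the radical carbon of the tert-butyl radical, with three methyl groups on it. In the product C7 is a quaternary carbon and C2 is the new radical carbon, with the ethoxy group and the benzene ring on it.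

Open questions: how close are C1 and C7 at the saddle point? How much has C1-C2 stretched there? How large is the barrier, and what is the reaction energy?

Geometry comes next. The drawn double bond shows C1-C2 of length 1.34 Å at the path's start. The calculation returns a C1-C7 separation of 2.33 Å in the transition state, alongside C1-C2 at 1.36 Å in the transition state. The two single bonds come out as C1-C7 at 1.55 Å at the path's product end and C1-C2 at 1.49 Å at the end of the path.

On to energies: the zero is the complex of both partners, with gas-phase electronic energy. Geometries and energies were taken from OrbMol v2, which is a neural network potential. The step has a barrier of 7.0 kcal/mol. Overall it has a -26.0 kcal/mol reaction energy, between the path's two minima. The start is one located arrangement of the partners, in one conformer, which need not be the lowest. The potential aims to copy ωB97M-V in def2-TZVPD.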